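`C/[N:6]=[C:2](\C(F)(F)F)[O:9][c:1]1ccc([N+](=O)[O-])cc1`

The two structures differ in one group: the ring carbon opposite C1 bears a nitro group in the nitro member, `C/[N:6]=[C:2](/[O:9][c:1]1ccc([N+](=O)[O-])cc1)C(F)(F)F`, and a chlorine atom in the chloro member, `C/[N:6]=[C:2](/[O:9][c:1]1ccc(Cl)cc1)C(F)(F)F`. Everything else is shared, the trifluoromethyl group on C2 and the methyl group on N6 included. The step is drawn in `C/[N:6]=[C:2](\C(F)(F)F)[O:9][c:1]1ccc([N+](=O)[O-])cc1>>C[N:6]([C:2](C(F)(F)F)=[O:9])[c:1]1ccc([N+](=O)[O-])cc1`. In the reactant C1 is bound to O9 and N6 carries a double bond to C2; in the product C1 is bound to N6 and O9 carries the double bond to C2. Thus C1-N6 forms, C1-O9 breaks, O9-C2 rises to a double bond and C2-N6 drops to a single bond. The varied group stands on none of the reacting atoms and on no neighbour of one; its place is opposite C1, the ring atom that gains one bond and loses another.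

What does a change at that distance do to the barrier? At the transition state, how long are the two bonds at C1, and how far has each come? And where does the step end?

Throughout, energies are given in electronic energy at ωB97M-V/def2-TZVP//B3LYP-D3(BJ)/def2-SVP in the gas phase, unless something else is named, and a barrier is counted from the reactant at its lowest located minimum. Between the two members, going from the nitro member to the chloro member raises the barrier in electronic energy above the reactant at its lowest located minimum at ωB97M-V/def2-TZVP//B3LYP-D3(BJ)/def2-SVP in the gas phase by 4.1 kcal/mol, from 39.7 kcal/mol to 43.8 kcal/mol.

Now the transition state of each member, and the two bonds at C1. C1-O9 is the bond that the ring brings with it from the reactant. In the calculation, C1-O9 at the transition state of the nitro member, 1.69 Å, is shorter than that bond at the transition state of the chloro member, 1.80 Å. Turning to C1-N6, the new bond, C1-N6 at the transition state of the nitro member, 1.82 Å, is shorter than that bond at the transition state of the chloro member, 1.92 Å.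

How far has each bond come toward the product? Here bond orders are Wiberg bond orders in the IAO basis, at B3LYP-D3(BJ)/def2-SVP. For the breaking bond, the share of its change in bond order that C1-O9 has made at the transition state of the nitro member, 42%, is smaller than that at the transition state of the chloro member, 48%. For the forming bond, the share of its change in bond order that C1-N6 has made at the transition state of the nitro member, 49%, and that at the transition state of the chloro member, 46%, are about the same. Set side by side within the chloro member, C1-O9 and C1-N6 are about equally far along at the transition state of the chloro member. Across the pair, the transition state is central in both members.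

In each product N6 carries the aryl ring, the methyl group and C2, and O9 is a carbonyl oxygen on C2. Between the two ends of the step, the reaction energy in electronic energy between the separate, relaxed molecules of the two sides at ωB97M-V/def2-TZVP//B3LYP-D3(BJ)/def2-SVP in the gas phase for the chloro member, -21.4 kcal/mol, is lower than that for the nitro member, -19.8 kcal/mol. A second pair of barriers stands beside the first: the barrier in electronic energy above the reactant at its lowest located minimum at B3LYP-D3(BJ)/def2-SVP in the gas phase for the chloro member, 43.9 kcal/mol, is higher than that for the nitro member, 40.5 kcal/mol.

Does the distance at the transition state go along with the barrier here?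

In this pair the lower barrier in electronic energy above the reactant at its lowest located minimum at ωB97M-V/def2-TZVP//B3LYP-D3(BJ)/def2-SVP in the gas phase goes with the shorter C1-O9 distance at the transition state.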